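I start with what is drawn. The trimethylsilyl member is `C[Si](C)(C)[N:2]=[N+:3]=[N-:1].C/[CH:9]=[CH:8]\CC#N>>C[Si](C)(C)[N:2]1[N:3]=[N:1][C@H:8](CC#N)[C@@H:9]1C`. The 4-cyanophenyl member is `N#Cc1ccc([N:2]=[N+:3]=[N-:1])cc1.C/[CH:9]=[CH:8]\CC#N>>C[C@@H:9]1[N:2](c2ccc(C#N)cc2)[N:3]=[N:1][C@@H:8]1CC#N`. The alkene is the same in both. C9 carries a methyl group. C8 carries a methylene that ends in a cyano group. The azide has three nitrogens in a row: N2 bears the varied group, N3 sits in the middle, N1 stands at the free end. Two bonds form: N2-C9 and N1-C8. C9-C8 drops to a single bond, and so does N2-N3. The product ring holds five atoms. I commit to the position of the change: the group sits directly on N2, an atom that gains a bond. Silicon is attached to N2 in one member. An aromatic ring carbon is attached to N2 in the other.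

What could the structures alone suggest? The forecaster reasoned that the filled pi orbital of the alkene would control the step. It reasoned that the azide that accepts electrons better should have the lower barrier. The forecaster argued that the 4-cyanophenyl group would pull the empty orbital of the azide down. It reasoned that silicon would raise both frontier orbitals of the azide. The forecaster pictured the three methyl groups on silicon as imposing a penalty when N2 closes onto C9. The aryl azide should lose some conjugation in the bending of its nitrogen chain, and that loss would keep the gap from being very large. The forecaster concluded that the 4-cyanophenyl member would have the lower barrier, and it guessed a size for the gap.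

Energies are given in electronic energy at ωB97M-V/def2-TZVP//B3LYP-D3(BJ)/def2-SVP in the gas phase and a barrier is counted from the separated molecules, unless something else is named. The blind forecast that the 4-cyanophenyl member would have the lower barrier holds: the barrier in electronic energy above the separated molecules at ωB97M-V/def2-TZVP//B3LYP-D3(BJ)/def2-SVP in the gas phase for the trimethylsilyl member, 21.6 kcal/mol, is higher than that for the 4-cyanophenyl member, 17.7 kcal/mol. As for the size, the blind forecast of 3.0 kcal/mol for the gap by which the 4-cyanophenyl member would lie below the other, both barriers taken in electronic energy above the separated molecules at ωB97M-V/def2-TZVP//B3LYP-D3(BJ)/def2-SVP in the gas phase, came out 0.9 kcal/mol too small, which counts as a hit. I write down the effect of the change once, across the pair: the barrier in electronic energy above the separated molecules at ωB97M-V/def2-TZVP//B3LYP-D3(BJ)/def2-SVP in the gas phase of the 4-cyanophenyl member lies 3.9 kcal/mol below that of the trimethylsilyl member.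

Now I go to the transition states. The varied group stands on N2. The bond to ask about next is N2-C9. N2-C9 at the transition state of the 4-cyanophenyl member, 2.18 Å, is longer than that bond at the transition state of the trimethylsilyl member, 2.11 Å. How far has that bond come? The bond orders are of Wiberg's kind, in the IAO basis, at B3LYP-D3(BJ)/def2-SVP. The share of its change in bond order that N2-C9 has made at the transition state of the trimethylsilyl member, 39%, is larger than that at the transition state of the 4-cyanophenyl member, 33%.

I turn to the other forming bond, at the far end of the azide. The two members are about the same in the N1-C8 distance and the share of its change in bond order that N1-C8 has made, all at the transition state.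

Next I set the two forming bonds side by side within each member. N2-C9 at the transition state of the trimethylsilyl member, 2.11 Å, and N1-C8, 2.09 Å, are about the same. N2-C9 at the transition state of the 4-cyanophenyl member, 2.18 Å, is longer than N1-C8, 2.09 Å.

Where on the path do these saddle points sit? The transition state is early in both members.

The step ends in the closed ring. The reaction energy in electronic energy between the separate, relaxed molecules of the two sides at ωB97M-V/def2-TZVP//B3LYP-D3(BJ)/def2-SVP in the gas phase for the trimethylsilyl member, -26.4 kcal/mol, is higher than that for the 4-cyanophenyl member, -32.9 kcal/mol.

Does the N2-C9 distance at the transition state go along with the barrier here?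

In this pair the lower barrier in electronic energy above the separated molecules at ωB97M-V/def2-TZVP//B3LYP-D3(BJ)/def2-SVP in the gas phase goes with the longer N2-C9 distance at the transition state.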